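Question: what does "the barrier" mean for the ring closure `[CH:6]#[N+:7][NH-:5].CS(=O)(=O)[C:2](C)=[CH2:8]>>CS(=O)(=O)[C@:2]1(C)[NH:5][N:7]=[CH:6][CH2:8]1`, and how does its value depend on how it is quoted?

Read the structures as drawn. The three-atom partner `[CH:6]#[N+:7][NH-:5]` has a carbon end C6 that bears one hydrogen, a central N7 with a formal positive charge, and a nitrogen end N5 that bears one hydrogen and a formal negative charge. In the alkene `CS(=O)(=O)[C:2](C)=[CH2:8]`, C2 carries a methyl group and a methylsulfonyl group, while C8 is a plain methylene end. C6-C8 forms and N5-C2 forms, and the product `C[C@:2]1(S(C)(=O)=O)[CH2:8][CH:6]=[N:7][NH:5]1` is a ring of five atoms in which C2 has four different neighbours.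

The forecaster reasoned that the sulfonyl group should make the alkene a good partner for an unstabilised dipole, which should keep the barrier down. It reasoned that building a quaternary centre at C2 would work against this, and that the linear dipole would have to bend on the way to the saddle point. For the reaction energy, the forecaster expected a strong release of energy, since two pi bonds would be traded for two sigma bonds and a reactive dipole would be consumed.

A convention comes before any number: barriers are counted from the separated molecules; unless something else is named they are given in electronic energy, in the gas phase, at ωB97M-V/def2-TZVP//B3LYP-D3(BJ)/def2-SVP. For the climb itself, the calculation finds a barrier of 1.6 kcal/mol in electronic energy above the separated molecules at ωB97M-V/def2-TZVP//B3LYP-D3(BJ)/def2-SVP in the gas phase. The blind forecast of 12.0 kcal/mol for the barrier in electronic energy above the separated molecules at ωB97M-V/def2-TZVP//B3LYP-D3(BJ)/def2-SVP in the gas phase lies 10.4 kcal/mol over the calculated value. On the energy of the whole step, the blind forecast of -47.0 kcal/mol for the reaction energy in electronic energy between the separate, relaxed molecules of the two sides at ωB97M-V/def2-TZVP//B3LYP-D3(BJ)/def2-SVP in the gas phase lies 24.4 kcal/mol over the calculated value.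

Now the kind of energy, one at a time. With vibrations included at their zero point, going from electronic energy to electronic energy with zero-point energy at B3LYP-D3(BJ)/def2-SVP in the gas phase raises the barrier, counted from the separated molecules, by 1.5 kcal/mol. Next, going from electronic energy to enthalpy at B3LYP-D3(BJ)/def2-SVP in the gas phase moves the barrier, counted from the separated molecules, by 0.8 kcal/mol, which counts as about the same. The harmonic free energy yields a barrier of 14.9 kcal/mol in free energy (harmonic, 1 atm) above the separated molecules at ωB97M-V/def2-TZVP//B3LYP-D3(BJ)/def2-SVP in the gas phase. In the treatment of low modes after Grimme, the entropy of each vibration is placed between that of a harmonic oscillator and that of a free rotor, closer to the rotor the softer the vibration is, while zero-point energy and enthalpy stay harmonic. This treatment leads to a barrier of 15.2 kcal/mol in free energy (low modes after Grimme, 1 atm) above the separated molecules at ωB97M-V/def2-TZVP//B3LYP-D3(BJ)/def2-SVP in the gas phase. With the other standard state the same saddle point has a barrier of 13.3 kcal/mol in free energy (low modes after Grimme, 1 M) above the separated molecules at ωB97M-V/def2-TZVP//B3LYP-D3(BJ)/def2-SVP in the gas phase.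

Finally the level of theory, on unchanged geometries: the barrier in electronic energy above the separated molecules in the gas phase, always with the saddle point and the minima on both sides as optimised at B3LYP-D3(BJ)/def2-SVP, comes to -3.4 kcal/mol at B3LYP-D3(BJ)/def2-SVP, -1.9 kcal/mol at M06-2X/6-31G(d), 2.5 kcal/mol at ωB97X-D/6-311+G(d,p) and 1.6 kcal/mol at ωB97M-V/def2-TZVP.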